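Hydrogen and oxygen are all that sit on the reacting atoms of `O=[C:5]=[CH2:6]` and `O=[C:1]=[CH2:3]`. The two molecules are the same compound, ketene, and the labels serve to tell them apart. In one, C5 carries the oxygen and is double-bonded to C6, a methylene end with two hydrogens. In the other, C1 carries the oxygen and is double-bonded to C3, again a methylene end with two hydrogens. Each of the four reacting carbons lacks any alkyl group, aryl group or other substituent. The reaction as drawn is `O=[C:5]=[CH2:6].O=[C:1]=[CH2:3]>>O=[C:5]1[CH2:6][C:1](=O)[CH2:3]1`. The step drawn here, read from left to right, is a [2+2] cycloaddition of two ketenes to a cyclobutane-1,3-dione.

Four carbons take part, two from each ketene. Each oxygen stays on its carbon and remains double-bonded to it as drawn. Reading across the labels, the methylene carbon C6 of one molecule bonds to the carbonyl carbon C1 of the other, so C6-C1 forms. The pairing at the other end is crosswise as well: the methylene carbon C3 bonds to the carbonyl carbon C5, so C5-C3 forms. Each new bond joins a methylene carbon to a carbonyl carbon. The two methylene carbons stay unbonded to each other, and so do the two carbonyl carbons. Two carbon-carbon double bonds are affected: C6-C5 drops to a single bond, and C3-C1 drops to a single bond. No hydrogen moves, and no atom is lost or gained. What is new in `O=[C:5]1[CH2:6][C:1](=O)[CH2:3]1` is a four-membered ring of carbons. C5 and C1 are its two carbonyl carbons, linked through C6 on one side and C3 on the other, and C6 and C3 each now bear two ring bonds and two hydrogens.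

Both barriers count from the separated molecules, at B3LYP-D3(BJ)/def2-SVP, with geometries and harmonic frequencies of that level, as ideal gases at 298.15 K and 1 atm each; in this class two molecules meet at the saddle point. From electronic to Gibbs free energy a barrier adds three changes: zero-point energy, thermal enthalpy, and entropy times minus the temperature. This reaction's barrier: 18.9 kcal/mol in electronic energy, 32.0 kcal/mol in free energy; the correction is +13.1 kcal/mol. Two molecules become one unit at the saddle point, so free motion turns into vibration: the entropy term alone comes to +11.6 kcal/mol. 99 reactions counted for the class: a median correction of +13.8 kcal/mol, four in five between +12.9 kcal/mol and +14.7 kcal/mol; here it lies inside that range. For a further reaction of the class: its electronic barrier plus 13.8 kcal/mol, margin 0.9 kcal/mol: enough in at least four of five counted reactions. 18.9 kcal/mol plus 13.8 kcal/mol makes 32.7 kcal/mol; computed: 32.0 kcal/mol; the gap, 0.7 kcal/mol, lies inside the margin.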